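`C[C@H:1]1[CH:8]=[C:3](C(F)F)[CH2:7][S:2]1(=O)=O`

Two bonds have to break, C1-S2 and C7-S2, in the reaction `C[C@H:1]1[CH:8]=[C:3](C(F)F)[CH2:7][S:2]1(=O)=O>>C/[CH:1]=[CH:8]/[C:3](C(F)F)=[CH2:7].O=[S:2]=O`. The step drawn here, read from left to right, is a cheletropic loss of sulfur dioxide from a 3-sulfolene to a diene. The reactant is a single ring of five atoms, one sulfur and four carbons. In that ring S2 bears two oxygen atoms and is bonded to C1 and C7. C1 carries a methyl group and one hydrogen, and it is a stereocentre as drawn. C7 is a methylene carbon with two hydrogens. C3 carries a difluoromethyl group, whose carbon holds two fluorine atoms and one hydrogen, and C8 carries one hydrogen; these two carbons share the ring's double bond. On the product side there are two separate molecules. One is sulfur dioxide, made up of S2 and its two oxygen atoms. The other is an open-chain diene in which C1, C8, C3 and C7 stand in a row. No new bond joins two atoms that were apart in the reactant. C1-C8 rises to a double bond, drawn trans, and C1 is a stereocentre no longer. C3-C7 rises to a double bond that ends the chain at C7. C8-C3 drops to a single bond. All energies are electronic energies in the gas phase; reaction energies are differences between the separate, relaxed molecules of the two sides; the geometries come from B3LYP-D3(BJ)/def2-SVP and stay the same at both levels. For this step the calculation gives a reaction energy of 7.9 kcal/mol at B3LYP-D3(BJ)/def2-SVP and of 12.0 kcal/mol at B3LYP-D3(BJ)/def2-TZVP; the shift is +4.1 kcal/mol. Among the 493 steps counted for this class, the shift has a median of +4.1 kcal/mol, eight of ten from +2.3 kcal/mol to +5.6 kcal/mol; this step, one of those counted, lies inside that span. On a further step of the class, the reaction energy at B3LYP-D3(BJ)/def2-TZVP is estimated as the one at B3LYP-D3(BJ)/def2-SVP plus 4.1 kcal/mol, allowing 1.8 kcal/mol, that span's farthest reach from its median; it is the shift's spread that the margin measures: how near either level comes to the true value is another matter. On this step 7.9 kcal/mol plus 4.1 kcal/mol gives 12.0 kcal/mol, which is the value computed at B3LYP-D3(BJ)/def2-TZVP to the tenth.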